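What sits on the reacting atoms? The step is drawn as `C1C[C:8](=[CH2:1])[C:4]1=[CH2:7].Fc1cccc([CH:6]=[O:9])c1>>Fc1cccc([C@@H:6]2[CH2:7][C:4]3=[C:8](CC3)[CH2:1][O:9]2)c1`. C1 and C7 are methylene ends of two exocyclic double bonds. These stand on C8 and C4, neighbouring atoms of a four-membered ring. C6 is the aldehyde carbon, bearing one hydrogen and a phenyl ring with a fluorine in the meta position, and O9 is its oxygen.

Which bonds must change? Two bonds form, C7-C6 and C1-O9, and they close a new ring. C4-C8 rises to a double bond, while C7-C4, C8-C1 and C6-O9 each drop to a single bond. The step drawn here, read from left to right, is a hetero-Diels-Alder reaction of a diene with a heterodienophile. The reacting atoms form a ring of six atoms at the transition state, which is exo.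

How high should the climb be? The forecaster reasoned that the four-membered ring would keep the diene in its reactive shape at no conformational cost, which should lower the barrier. It argued that the ordinary aryl aldehyde would bring a large orbital gap, so the barrier should stay up. The forecaster expected the meta fluorine to help a little.

And the overall energy? The forecaster reasoned that trading two pi bonds for two sigma bonds should release energy. It expected three losses against that gain: the carbonyl's conjugation with the aromatic ring, a carbon-oxygen sigma bond weaker than a second carbon-carbon bond, and a double bond moved into the four-membered ring. The forecaster concluded that the step would stay downhill, though less so than an all-carbon cycloaddition of a simple diene with an alkene.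

So how high is the climb? Unless something else is named, barriers are counted from the separated molecules and given in electronic energy, in the gas phase, at ωB97M-V/def2-TZVP//B3LYP-D3(BJ)/def2-SVP. The calculation finds a 26.5 kcal/mol barrier in electronic energy above the separated molecules at ωB97M-V/def2-TZVP//B3LYP-D3(BJ)/def2-SVP in the gas phase. The blind forecast of 27.0 kcal/mol for the barrier in electronic energy above the separated molecules at ωB97M-V/def2-TZVP//B3LYP-D3(BJ)/def2-SVP in the gas phase proved 0.5 kcal/mol too high, which counts as a hit.

Where does the count start? The two partners also meet as a complex at the reactant end of the path, and that minimum is a second place to start. The same saddle point then carries a 32.2 kcal/mol barrier in electronic energy above the complex of the two partners at ωB97M-V/def2-TZVP//B3LYP-D3(BJ)/def2-SVP in the gas phase. Counted from the complex of the two partners the barrier in electronic energy at B3LYP-D3(BJ)/def2-SVP in the gas phase is 7.7 kcal/mol higher than counted from the separated molecules. One caution: in a basis of this size each partner borrows the other's basis functions once the two are close, which lowers the complex and the transition state by a few kcal/mol against the separated molecules (basis-set superposition).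

What happens when only the method changes? Keeping the structures of the saddle point and of the minima on both sides as B3LYP-D3(BJ)/def2-SVP gave them, the barrier in electronic energy above the separated molecules in the gas phase is 21.5 kcal/mol at B3LYP-D3(BJ)/def2-SVP, 24.4 kcal/mol at M06-2X/6-311+G(d,p), 22.6 kcal/mol at M06-2X/6-31G(d), 27.8 kcal/mol at ωB97X-D/def2-TZVP and 26.5 kcal/mol at ωB97M-V/def2-TZVP. Set against the geometry's own level, from B3LYP-D3(BJ)/def2-SVP to M06-2X/6-31G(d)//B3LYP-D3(BJ)/def2-SVP the barrier, counted from the separated molecules, rises by 1.1 kcal/mol; both barriers are in electronic energy in the gas phase. In the same comparison, from B3LYP-D3(BJ)/def2-SVP to M06-2X/6-311+G(d,p)//B3LYP-D3(BJ)/def2-SVP the barrier, counted from the separated molecules, rises by 2.9 kcal/mol; both barriers are in electronic energy in the gas phase. The third comparison reads the same way: from B3LYP-D3(BJ)/def2-SVP to ωB97X-D/def2-TZVP//B3LYP-D3(BJ)/def2-SVP the barrier, counted from the separated molecules, rises by 6.3 kcal/mol; both barriers are in electronic energy in the gas phase.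

Where does the step lead? The path ends with a reaction energy that comes to -14.9 kcal/mol in electronic energy between the minima at the two ends of the path at ωB97M-V/def2-TZVP//B3LYP-D3(BJ)/def2-SVP in the gas phase. The same two ends show a reaction energy that comes to -10.3 kcal/mol in electronic energy between the minima at the two ends of the path at B3LYP-D3(BJ)/def2-SVP in the gas phase. The separated sides show a reaction energy that comes to -20.9 kcal/mol in electronic energy between the separate, relaxed molecules of the two sides at ωB97M-V/def2-TZVP//B3LYP-D3(BJ)/def2-SVP in the gas phase. The blind forecast of -17.0 kcal/mol for the reaction energy in electronic energy between the separate, relaxed molecules of the two sides at ωB97M-V/def2-TZVP//B3LYP-D3(BJ)/def2-SVP in the gas phase proved 3.9 kcal/mol too high.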